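`CC(=O)O/[CH:1]=[CH:6]/[CH:5]=[CH2:7].C[N:8]=[O:9]>>CC(=O)O[C@H:1]1[CH:6]=[CH:5][CH2:7][N:8](C)[O:9]1`

`[CH2:7]=[CH:5][CH:6]=[CH2:1].C[N:8]=[O:9]>>C[N:8]1[CH2:7][CH:5]=[CH:6][CH2:1][O:9]1`

Each of the two reactions drawn here, read from left to right, is a hetero-Diels-Alder reaction of a diene with a heterodienophile.

Same in both: the partner is nitrosomethane, with a methyl group on N8 and a double bond from N8 to O9. The other partner is a chain of four carbons in the order C1, C6, C5, C7, with double bonds at C6-C1 and C7-C5 and a single bond at C5-C6. C7 is a methylene end in both. Two bonds form: C7-N8 and C1-O9. No bond breaks outright in the drawing. C7-C5 drops to a single bond, C6-C1 drops to a single bond, N8-O9 drops to a single bond, and C5-C6 rises to a double bond.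

The one change is on C1. In the acetoxy member C1 carries an acetoxy group, attached through its ester oxygen; in the hydrogen member that position carries a hydrogen. The varied group therefore sits directly on an atom that gains a bond, the one to O9.

Each product is a dihydro-oxazine, a six-membered ring of O9, C1, C6, C5, C7 and N8, with its double bond at C5-C6 and the methyl group on N8. The acetoxy member's product has C1 as a stereocentre, bonded to two oxygens; the hydrogen member's product has a methylene there.

Which barrier is the lower is said only for gaps over 1.0 kcal/mol; the energies in both media rest on the geometries optimised in the gas phase; the zero of both barriers is the separated molecules; the numbers compared are electronic energies at B3LYP-D3(BJ)/def2-SVP.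

In the gas phase the barrier is 8.1 kcal/mol for the acetoxy member and 11.6 kcal/mol for the hydrogen member: the two lie 3.5 kcal/mol apart, and the acetoxy member has the lower barrier.

The acetoxy member's barrier stands at 8.9 kcal/mol and the hydrogen member's at 11.7 kcal/mol in a conductor-like polarizable continuum model of acetonitrile; the gap is 2.8 kcal/mol, and the lower barrier is the acetoxy member's.

With the change of medium the acetoxy member's barrier moves by +0.8 kcal/mol and the hydrogen member's by +0.1 kcal/mol: the gap (the hydrogen member's barrier less the acetoxy member's) goes from +3.5 kcal/mol to +2.8 kcal/mol and so moves by 0.7 kcal/mol.

Across 501 counted pairs of 513 reactions in this class, by size, the median move is 0.9 kcal/mol for a barrier and 0.6 kcal/mol for a gap, and eight gaps of ten move by 1.3 kcal/mol or less; 350 of the pairs have a gap that is called in the gas phase: in the conductor-like model of acetonitrile the order is kept in 322 of these, turned round in none and too close to call in 28; this pair is among those counted.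

As for a further pair of this class, the gap in the conductor-like model of acetonitrile is estimated as the gap in the gas phase, plus or minus 1.3 kcal/mol in eight cases of ten; against a gap's 0.6 kcal/mol, a barrier's own median move is 0.9 kcal/mol: more, but not twice as much; what is counted is how the change of medium carries through a pair, not the error of the continuum model.

Here the gap moves by 0.7 kcal/mol and so lies within the 1.3 kcal/mol that eight of ten keep; the acetoxy member has the lower barrier in the gas phase and in the conductor-like model of acetonitrile alike: the order holds.

How often such an estimate holds was counted on some computed cases of the class; for further cases it may hold less often.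

Each member's transition state is the exo one; the endo paths are not compared here. On the same geometries the more reliable ωB97M-V/def2-TZVP gives gas-phase barriers of 18.2 kcal/mol for the acetoxy member and 21.9 kcal/mol for the hydrogen member.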